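`C[C:7]1(C)[C:9](=O)[O:8][C@@H:6]1C1CC1`

A cyclopropyl group and one hydrogen sit on C6, and two methyl groups sit on C7, in the reaction as drawn: `C[C:7]1(C)[C:9](=O)[O:8][C@@H:6]1C1CC1>>C[C:7](C)=[C:9]=O.C1CC1[CH:6]=[O:8]`. The step drawn here, read from left to right, is a [2+2] cycloreversion of a beta-lactone to a ketene and a carbonyl compound. The reactant `C[C:7]1(C)[C:9](=O)[O:8][C@@H:6]1C1CC1` is a lactone with a four-membered ring that runs from C7 through C9, O8 and C6 and back to C7. C9 is the carbonyl carbon of this ring: it bears an exocyclic oxygen and is bonded to the ring oxygen O8 and to C7. C7 is a quaternary carbon, and its four neighbours are the two methyl carbons, C9 and C6. C6 is the one stereocentre of the reactant, and its neighbours are O8, C7, the hydrogen and one carbon of the cyclopropyl group. The three-membered ring of that group is attached through this one carbon, and none of its bonds changes in the step. Two ring bonds break, C7-C6 and O8-C9, and they lie opposite each other in the four-membered ring. Of the two ring bonds that remain, C7-C9 rises to a double bond and C6-O8 rises to a double bond. One molecule thus comes apart into two. The first product, `C[C:7](C)=[C:9]=O`, is dimethylketene: C7 now bears its two methyl groups and a double bond to C9, which also carries its oxygen by a double bond. The second product, `[O:8]=[CH:6]C1CC1`, is cyclopropanecarbaldehyde: C6 now bears its hydrogen, its cyclopropyl group and a double bond to O8, and it is no longer a stereocentre. Gas phase, electronic energies, barriers from the reactant at its lowest located minimum; the geometries come from B3LYP-D3(BJ)/def2-SVP. +1.7 kcal/mol: by so much this step's barrier moves from M06-2X/def2-TZVP, 57.5 kcal/mol, to ωB97M-V/def2-TZVP, 59.2 kcal/mol. That move has a median of +0.7 kcal/mol in its class (164 steps computed alike) and runs from +0.1 kcal/mol to +1.6 kcal/mol in eight of ten: this step lies over the upper end of that span. A next step of this class computed alike: its barrier at M06-2X/def2-TZVP plus the class's median, give or take 0.9 kcal/mol, is what to expect at ωB97M-V/def2-TZVP: it held in eight of ten or more of these steps. For this step the sum did not come within the allowance: 58.2 kcal/mol, 1.0 kcal/mol from its barrier at ωB97M-V/def2-TZVP; without the median added the miss is 1.7 kcal/mol; this step is itself among the 164 steps counted.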